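Here is the step on the board, class: `C=[N:9][C:6](=C)C[CH:4]=O>>C=[N:9][C:4](=O)C[CH:6]=C`. The forecaster thought of one concerted group transfer on seeing it, with C4, H4, C6 and N9 in a four-center cyclic array. The forecaster pictured a tight bicyclic arrangement, with the methylene linker also joining C4 and C6.

What can you read off the drawing yourself? C4 is the aldehyde carbon, and it carries H4 and the oxygen. C6 carries N9, a double bond to a terminal methylene, and the single methylene carbon that links it to C4. N9 has its own double bond to a methylene end. Two bonds break, C4-H4 and C6-N9. Two bonds form, C6-H4 and C4-N9. In the product, C4 keeps its oxygen and holds N9, while C6 holds the former H4 and keeps its double bond to the terminal methylene. So the hydrogen and the nitrogen trade places between C4 and C6.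

How high should such a step be? You have only the drawing at this stage, so follow the forecaster's argument. The forecaster judged the mechanism costly. Four-center transfers of this type were thought to have poor orbital overlap. The hydrogen would have to bridge two carbons held apart by the linker, and the nitrogen would have to slide across the same frame in the same motion. Two features might offer some help. The carbonyl oxygen should make C4 electrophilic toward the nitrogen lone pair. The double bond at C6 could shift outward as N9 departs, and that should make C6 a reasonable acceptor for the hydrogen. The forecaster concluded that these effects would soften the cost and would leave much of it in place.

And the geometry? The forecaster assumed that C4-H4 would stretch as the breaking bond does in a hydrogen transfer between two carbons. The forecaster expected C4-N9 to be still long at the transition state. What about the overall look of that structure? The forecaster reasoned that the synchronous motion of the heavy atoms and the hydrogen would make it central.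

Now let us turn to the calculation. Energies are given in electronic energy at M06-2X/def2-TZVP//B3LYP-D3(BJ)/def2-SVP in the gas phase, unless something else is named, and a barrier is counted from the minimum at the reactant end of the path. How high is the pass? The calculation finds a barrier of 84.6 kcal/mol in electronic energy above the minimum at the reactant end of the path at M06-2X/def2-TZVP//B3LYP-D3(BJ)/def2-SVP in the gas phase. The blind forecast of 58.0 kcal/mol for the barrier in electronic energy above the minimum at the reactant end of the path at M06-2X/def2-TZVP//B3LYP-D3(BJ)/def2-SVP in the gas phase was 26.6 kcal/mol too low. For the whole step you have a -6.9 kcal/mol reaction energy in electronic energy between the minima at the two ends of the path at M06-2X/def2-TZVP//B3LYP-D3(BJ)/def2-SVP in the gas phase.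

What does the saddle point look like? The optimised structure has a single imaginary frequency of 977i cm-1. Which bonds carry that mode? Of the stretching of the four forming and breaking bonds in the imaginary mode, C6-H4 makes up 75%, and of the stretching of the four forming and breaking bonds in the imaginary mode, C4-H4 makes up 24%.

Take the bond that H4 leaves, one end of the path at a time. You meet C4-H4 measuring 1.12 Å at the reactant end of the path, then C4-H4 measuring 1.88 Å at the transition state. The forecast of 1.35 Å for C4-H4 was 0.53 Å too short.

Now look at the new bond at C4, reading from the opposite end. You meet C4-N9 measuring 1.41 Å at the product end of the path, then C4-N9 measuring 1.49 Å at the transition state. The forecast of 1.95 Å for C4-N9 was 0.46 Å too long.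

Two bonds remain. At the hydrogen's new home you find C6-H4 measuring 1.10 Å at the product end of the path, then C6-H4 measuring 1.56 Å at the transition state. For the bond that N9 gives up, you find C6-N9 measuring 1.40 Å at the reactant end of the path, then C6-N9 measuring 1.47 Å at the transition state.

How far has each bond come, and what happens to the charges? The bond orders are of Wiberg's kind, in the IAO basis and the charges are IAO charges, at B3LYP-D3(BJ)/def2-SVP. Look at the hydrogen on the move, with H4 with a charge of 0.09 e at the reactant end of the path, then H4 with a charge of -0.06 e at the transition state. Look at the nitrogen as well, with N9 with a charge of -0.23 e at the reactant end of the path, then N9 with a charge of -0.01 e at the transition state.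

Turn next to the bond orders. The bond order of C6-H4 at the transition state, 0.31, is smaller than that of C4-N9, 0.86, and the bond order of C6-N9 at the transition state, 0.91, is larger than that of C4-H4, 0.14. On the scale of each bond's own change, C4-H4 stands at 84% of its change in bond order at the transition state, and C4-N9 stands at 80% of its change in bond order. Meanwhile, C6-H4 stands at 33% of its change in bond order, and C6-N9 stands at 16% of its change in bond order.

What is the sequence along the path? Along the path C6-N9 lags behind C4-H4, and along the path C4-N9 changes before C6-N9. The path runs in two stages through a single transition state, with no minimum between them. So the forecaster's guess of synchronous motion does not hold. On average the four forming and breaking bonds stand at 53% of their change in bond order at the transition state. The blind forecast that the transition state would be central holds: this is a central transition state.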